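Vinyl member: `C=C[N:6]=[N+:2]=[N-:1].Clc1ccc([C:3]#[CH:9])cc1>>C=C[n:6]1[n:2][n:1][cH:9][c:3]1-c1ccc(Cl)cc1`

Methyl member: `C[N:6]=[N+:2]=[N-:1].Clc1ccc([C:3]#[CH:9])cc1>>C[n:6]1[n:2][n:1][cH:9][c:3]1-c1ccc(Cl)cc1`

One class holds both reactions shown: taken from left to right as drawn, either one is a 1,3-dipolar cycloaddition of an azide to an alkyne.

One group is all that separates the two: the vinyl member carries a vinyl group on N6 of its azide, and the methyl member carries a methyl group there. On the left-hand side of each reaction stand two separate molecules. One is the azide, a chain of N6, N2 and N1 with the group on N6. The other is the alkyne, whose C3 bears the chlorophenyl ring and whose C9 is the terminal carbon with its hydrogen. On the right-hand side stands one molecule with a ring of five atoms, running N6, N2, N1, C9, C3. Two bonds form in both reactions, N6-C3 and N1-C9, and the left-hand side has neither. No bond is drawn as broken outright, but the C3-C9 triple bond is gone: these two atoms are joined by a ring bond on the right. N6-N2 and N2-N1 also end as ring bonds. The changed group sits directly on N6 on both sides, so it stands on an atom whose bonds change: at the end of the azide chain on the left, on a ring nitrogen bonded to C3 on the right.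

The structures of reactants and products were optimised once, at B3LYP-D3(BJ)/def2-SVP, and both levels use them; the reaction energies compared are electronic ones, for the gas phase; lower means further towards the negative; at 1.0 kcal/mol or less apart, two reaction energies are too close to call; for both members the reaction energy is taken between the separate, relaxed molecules of the two sides, right-hand side less left-hand side.

The reaction energies at M06-2X/def2-TZVP are -67.3 kcal/mol (the vinyl member) and -71.1 kcal/mol (the methyl member); the methyl member's reaction energy is the lower of the two, by 3.8 kcal/mol.

The vinyl member's reaction energy at ωB97M-V/def2-TZVP amounts to -70.7 kcal/mol, the methyl member's to -74.2 kcal/mol; the difference comes to 3.5 kcal/mol, and the lower value belongs to the methyl member.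

The difference, the methyl member's reaction energy less the vinyl member's, is what a formal exchange would cost or give: the methyl member's reaction forwards together with the vinyl member's backwards.

Between M06-2X/def2-TZVP and ωB97M-V/def2-TZVP the shifts in reaction energy are -3.4 kcal/mol for the vinyl member, -3.1 kcal/mol for the methyl member; the difference reads -3.8 kcal/mol at M06-2X/def2-TZVP and -3.5 kcal/mol at ωB97M-V/def2-TZVP and so changes by 0.3 kcal/mol.

For 420 pairs from 327 reactions of the class, by size, reaction energies shift by 3.4 kcal/mol in the median and differences change by 0.2 kcal/mol; eight in ten differences change by no more than 0.4 kcal/mol; 291 pairs can be ranked at M06-2X/def2-TZVP, and at ωB97M-V/def2-TZVP the ranking is unchanged in 268, reversed in none and lost, as too close, in 23; this pair is part of that count.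

For a pair of the class that was not counted, the difference at M06-2X/def2-TZVP serves as the estimate at ωB97M-V/def2-TZVP, to within 0.4 kcal/mol eight times out of ten; of the 291 ranked pairs the ranking survives in 268; single reaction energies are shifted at least twice as much, 3.4 kcal/mol against 0.2 kcal/mol in the median; the accuracy of either level is not what these counts test.

In this pair the difference changes by 0.3 kcal/mol, within the rule's 0.4 kcal/mol; the ranking is the same both times: the methyl member lies lower at M06-2X/def2-TZVP and at ωB97M-V/def2-TZVP.

How often such an estimate holds was counted on some computed cases of the class; for further cases it may hold less often.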